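`F[C:1]1=[CH:5][C@H:7]2O[C@@H:9]1[CH:2]=[CH:3]2`

A: Take C7-C5 and C9-C1, the two bonds that have to break in `F[C:1]1=[CH:5][C@H:7]2O[C@@H:9]1[CH:2]=[CH:3]2>>F[C:1]#[CH:5].o1[cH:7][cH:3][cH:2][cH:9]1`. No bond forms between atoms that were apart.

B: Where do those two bonds sit in the reactant?

A: C7 and C9 are the bridgeheads of a bicyclic skeleton, and three bridges run between them: the oxygen atom, the pair C2 and C3, and the pair C1 and C5. Each carbon pair is joined by a double bond as drawn. Fluorine stands on C1, and C5 carries hydrogen.

B: So which bridge leaves?

A: The fluorinated one. C7-C5 ties C5 to one bridgehead, C9-C1 ties C1 to the other, and that bridge has no other link to the skeleton. Cut both and `[CH:5]#[C:1]F` comes away, with C1 and C5 drawn triple-bonded and fluorine still on C1.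

B: And what stays behind?

A: A five-membered ring of the oxygen atom, C7, C3, C2 and C9, which is `[cH:2]1[cH:3][cH:7]o[cH:9]1`. C7-C3 rises to a double bond, C2-C9 rises to a double bond, and C3-C2 drops to a single bond.

B: Does the oxygen bridge take part in any of this?

A: Its two carbon-oxygen bonds are drawn single on both sides, and the carbon-fluorine bond stays as well.

B: Can the electrons be followed on the drawing?

A: Yes, with three curved arrows around the six-membered ring of C7, C5, C1, C9, C2 and C3: the pair of C7-C5 goes into C7-C3, the pair of C3-C2 goes into C2-C9, and the pair of C9-C1 goes into C1-C5.

B: How high is the pass, then?

A: Each number in a solvent rests on single points at the gas-phase geometries, in electronic energy at B3LYP-D3(BJ)/def2-SVP, and is set against the gas phase; the barrier is counted from the minimum at the reactant end of the path; up to 0.5 kcal/mol counts as about the same. For this splitting of `FC1=C[C@@H]2C=C[C@H]1O2`, the calculation finds a barrier of 43.5 kcal/mol in the gas phase.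

B: Acetonitrile raises the barrier by 0.2 kcal/mol in the conductor-like model and raises it by 1.1 kcal/mol in SMD: the first counts as about the same as in the gas phase.

A: Toluene raises the barrier by 0.2 kcal/mol in the conductor-like model and raises it by 1.4 kcal/mol in SMD: the first counts as about the same as in the gas phase.

B: Between the two solvents in the conductor-like model the barrier differs by 0.0 kcal/mol, which counts as about the same.

A: By charge is meant the IAO charge. The labelled atoms are the six carbon atoms C1, C2, C3, C5, C7 and C9, where C7-C5 and C9-C1 break, C7-C3 and C2-C9 rise to double bonds, C1-C5 rises to a triple bond and C3-C2 drops to a single bond. The labelled atoms bear about as much charge, whatever its sign, at the transition state as at the reactant end of the path. Take 100 steps computed alike whose labelled atoms bear about as much charge, signs aside, at the transition state: acetonitrile in the conductor-like model lowers the barrier in 51 of them, leaves it about the same in 33 and raises it in 16; this step is among the 33 with about the same barrier; in SMD acetonitrile raises this step's barrier.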